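Question: for the step `CC[N+:2](=[CH2:9])[O-:1].FC(F)(F)[C:6]1=[CH:5]CCC1>>CC[N:2]1[CH2:9][C@:6]2(C(F)(F)F)CCC[C@@H:5]2[O:1]1`, which bonds change, what does the transition state look like and how high is the barrier?

In the left-hand molecule O1 carries the formal negative charge, and N2 carries the formal positive charge and an ethyl group. N2 is double-bonded to C9, a methylene end. In the other molecule C6 bears the trifluoromethyl group and is double-bonded to C5, which bears one hydrogen. Both carbons belong to a ring of five carbon atoms.

The step drawn here, read from left to right, is a 1,3-dipolar cycloaddition of a nitrone to an alkene. The ring that holds the reacting double bond sits under the dipole's middle atom, and the group on that ring's reacting carbon points away from that atom.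

Partner A is `[CH2:9]=[N+:2]([O-:1])CC`, which bears O1, N2 and C9, and partner B is `FC(F)(F)[C:6]1=[CH:5]CCC1`, which bears C5 and C6. Two new bonds form, C9-C6 and O1-C5. C9-N2 drops to a single bond and C6-C5 drops to a single bond.

The forecaster reasoned that the trifluoromethyl group would put the larger orbital coefficient on C5. It reasoned, mistakenly, that C9 would then overlap best with C5 and that the bond to C6 would run against this preference; a nitrone has its larger HOMO coefficient on the oxygen, so O1 is the better match for an electrophilic C5. It reasoned that C6 would also be a demanding carbon for C9 to reach. The forecaster concluded that the barrier would be raised on both counts. The forecaster reasoned that C9-C6 should lag and stay long at the transition state. The forecaster expected O1-C5 to be the shorter forming bond. The forecaster concluded that O1-C5 would be the more developed bond at the transition state, because a carbon-carbon bond would have the longer equilibrium length.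

At the transition state, O1, N2, C9, C6 and C5 make up a ring of five atoms. The optimised structure has a single imaginary frequency of 378i cm-1 and 2.19 Å for C9-C6 and 2.05 Å for O1-C5 at the transition state. The forecast of 2.35 Å for C9-C6 was 0.16 Å too long. For the oxygen end, the forecast of 2.05 Å for O1-C5 was exactly right, which counts as a hit.

How far has each forming bond come? By bond order is meant the Wiberg bond order in the IAO basis, by charge the IAO charge, at B3LYP-D3(BJ)/def2-SVP. C9-C6 stands at 39% of its change in bond order at the transition state, and O1-C5 stands at 40% of its change in bond order. The blind forecast that O1-C5 would be further along than C9-C6 at the transition state does not hold: at the transition state, O1-C5 and C9-C6 are about equally far along. Along the path C9-C6 and O1-C5 change together, and the path has a single stage. The transition state is early: the two forming bonds have made 40% of their change in bond order on average at the transition state. Among the bonds already present, the structure has a bond order of 1.38 for C9-N2, a bond order of 1.40 for C6-C5 and a bond order of 1.20 for N2-O1.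

Which partner gives electrons? Partner A has given up 0.03 e of charge at the transition state. On the frontier orbitals, the gap from the HOMO of partner B to the LUMO of partner A at B3LYP-D3(BJ)/def2-SVP, 6.6 eV, is larger than the gap from the HOMO of partner A to the LUMO of partner B at B3LYP-D3(BJ)/def2-SVP, 5.7 eV.

How high is the barrier? Unless something else is named, barriers are counted from the separated molecules and given in electronic energy, in the gas phase, at ωB97M-V/def2-TZVP//B3LYP-D3(BJ)/def2-SVP. The calculation gives a barrier that comes to 12.7 kcal/mol in electronic energy above the separated molecules at ωB97M-V/def2-TZVP//B3LYP-D3(BJ)/def2-SVP in the gas phase. The blind forecast of 20.0 kcal/mol for the barrier in electronic energy above the separated molecules at ωB97M-V/def2-TZVP//B3LYP-D3(BJ)/def2-SVP in the gas phase was 7.3 kcal/mol too high.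

What does it cost to bend each partner into shape? The 13.4 kcal/mol of electronic energy to distort partner A, the 13.7 kcal/mol of electronic energy to distort partner B and the electronic interaction energy of -20.9 kcal/mol between them add up to the barrier of 6.2 kcal/mol in electronic energy above the separated molecules at B3LYP-D3(BJ)/def2-SVP in the gas phase.

Where does the step end? The step to the product `CCN1C[C@]2(C(F)(F)F)CCC[C@@H]2O1` comes with a -39.4 kcal/mol reaction energy in electronic energy between the separate, relaxed molecules of the two sides at ωB97M-V/def2-TZVP//B3LYP-D3(BJ)/def2-SVP in the gas phase.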